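Let us put both partners on the whiteboard and read what is drawn. The first is `N#C[C:3]#[N+:9][O-:1]`: C3 carries a cyano group on one side and is triply bonded to N9 on the other, N9 bears the formal positive charge, and O1 at the end of the chain bears the negative one. The second is `COC(=O)[C:7](F)=[CH2:8]`: C7 holds a fluorine and the methyl ester group, while C8 is a plain methylene end. The product is `COC(=O)[C@:7]1(F)[C:3](C#N)=[N:9][O:1][CH2:8]1`, a ring of five atoms as drawn.

We read the bond changes off these drawings. C3-C7 forms, and O1-C8 forms. C3-N9 drops to a double bond. C7-C8 drops to a single bond. In the product C7 is a carbon with four different neighbours: fluorine, the ester group, C3 and C8. At the saddle point the reacting atoms form a ring of five atoms, and the ester carbonyl group is s-cis to the reacting C7-C8 double bond.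

What do we want to know? Where do the atoms stand at the start of the stretch in which the bonds change, and what is the energy there? Where on that stretch does the transition state lie? How high is the barrier? And where does each of the two new bonds reach its halfway mark?

Two conventions go on the board for everything that comes. For the energies, barriers are counted from the complex of the two partners; unless something else is named they are given in electronic energy, in the gas phase, at B3LYP-D3(BJ)/def2-SVP. For the bonds, by bond order is meant the Wiberg bond order in the IAO basis.

We start at the reactant end and look at the two gaps, carbon to carbon and oxygen to carbon. In the calculation, at 4% of the stretch of the path in which the bonds change the electronic energy at B3LYP-D3(BJ)/def2-SVP in the gas phase is 11.2 kcal/mol above the complex of the two partners, with C3-C7 at 2.55 Å (bond order 0.05), O1-C8 at 2.47 Å (0.07).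

Next we look for the top of the profile. According to the computed path, the transition state lies at 35% of the stretch of the path in which the bonds change. As for its character, judged by how far the bond changes have come, the transition state is early. The height of the saddle point is a barrier in electronic energy above the complex of the two partners at B3LYP-D3(BJ)/def2-SVP in the gas phase that comes to 18.2 kcal/mol. A single-point energy on the same geometry yields a barrier in electronic energy above the complex of the two partners at ωB97M-V/def2-TZVP//B3LYP-D3(BJ)/def2-SVP in the gas phase that comes to 19.5 kcal/mol.

Is there any stop on the way, an intermediate with only one of the two gaps closed? The profile says that the path has a single stage.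

Now the halfway marks of the two new bonds. For the carbon-carbon bond, C3-C7 is half changed at 50% of the stretch of the path in which the bonds change. For the oxygen-carbon bond, O1-C8 is half changed at 51% of that stretch.

That tells us where to stop next, beyond the saddle point, with our eyes again on the same two distances and their bond orders. The calculation finds that at 51% of the stretch of the path in which the bonds change the electronic energy at B3LYP-D3(BJ)/def2-SVP in the gas phase is 15.1 kcal/mol above the complex of the two partners, with C3-C7 at 2.04 Å (bond order 0.48), O1-C8 at 2.08 Å (0.45).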